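`N=[C:3](N)[NH2:9].C/[CH:4]=[CH:1]\O`

Two bonds have to be made in this step, C4-C3 and C1-N9, and one bond, C3-N9, has to be broken. The partners are `N=[C:3](N)[NH2:9]` and `C/[CH:4]=[CH:1]\O`. In the former, C3 carries an imine nitrogen and two amino groups, one of which is N9. In the latter, C1 bears the hydroxyl group, C4 the methyl group, and a double bond joins the two carbons. The product `[H]/N=[C:3](/N)[CH:4](C)[CH:1](O)[NH2:9]` has the amino group N9 on C1 and the remaining amidine carbon C3 on C4, so the two fragments of the broken bond end up on neighbouring carbons. C1-C4 drops to a single bond in the drawn product. At the saddle point the reacting atoms C1, C4, C3 and N9 form a ring of four atoms.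

The saddle point and the minima on both sides of it were optimised at B3LYP-D3(BJ)/def2-SVP in the gas phase; each further level enters as a single point on those structures. What does such a four-membered arrangement cost, and how does the number depend on the level that is named with it? As a convention, energies are given in electronic energy at B3LYP-D3(BJ)/def2-SVP in the gas phase, unless something else is named, and a barrier is counted from the separated molecules.

The shifts are taken in turn, starting from the level of the geometry. For this saddle point, going from B3LYP-D3(BJ)/def2-SVP to M06-2X/def2-TZVP//B3LYP-D3(BJ)/def2-SVP, in electronic energy in the gas phase, raises the barrier, counted from the separated molecules, by 4.9 kcal/mol. For the third level considered, going from B3LYP-D3(BJ)/def2-SVP to ωB97M-V/def2-TZVP//B3LYP-D3(BJ)/def2-SVP, in electronic energy in the gas phase, raises the barrier, counted from the separated molecules, by 3.9 kcal/mol.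

What is shown concerns these three levels and this one saddle point only. In absolute terms, on the geometries optimised at B3LYP-D3(BJ)/def2-SVP, the saddle point's and those of the minima on both sides, the barrier in electronic energy above the separated molecules in the gas phase comes to 57.6 kcal/mol at B3LYP-D3(BJ)/def2-SVP, 62.5 kcal/mol at M06-2X/def2-TZVP and 61.5 kcal/mol at ωB97M-V/def2-TZVP.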